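`O=[C:5]=[CH:4]Cl.C1CC1[CH:9]=[O:2]`

C4-C9 forms and C5-O2 forms, while C4-C5 drops to a single bond and C9-O2 drops to a single bond. Those four changes are the whole job of this step, written out as `O=[C:5]=[CH:4]Cl.C1CC1[CH:9]=[O:2]>>O=[C:5]1[C@H:4](Cl)[C@H:9](C2CC2)[O:2]1`. Two molecules go in, one comes out, and every atom of both ends up in the product.

One molecule is chloroketene, `O=[C:5]=[CH:4]Cl`. Its carbon C5 carries two double bonds, one to an unlabelled oxygen and one to C4, and has no other substituent. Its carbon C4 is the end of the chain and carries the chlorine and one hydrogen.

The other molecule is cyclopropanecarbaldehyde, `C1CC1[CH:9]=[O:2]`. Here C9 is the aldehyde carbon: it is double-bonded to O2, carries one hydrogen, and is joined to a cyclopropyl group. The cyclopropyl group is a three-membered ring of carbons. None of its atoms has a label, and it appears intact in the drawn product.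

The product is `O=[C:5]1[C@H:4](Cl)[C@H:9](C2CC2)[O:2]1`. Its central ring has four members, three carbons and one oxygen. Going round that ring, one meets C5, C4, C9 and O2, and O2 is joined back to C5. The oxygen that came in on chloroketene stays on C5 as the carbonyl oxygen, outside the ring, while O2, the aldehyde oxygen, is now the ring oxygen. The chlorine stays on C4, right next to the carbonyl carbon, and C4 keeps its hydrogen. The cyclopropyl group stays on C9, right next to the ring oxygen, and C9 keeps its hydrogen as well. The chlorine and the cyclopropyl group therefore stand on neighbouring ring carbons, and both of these carbons are drawn as stereocentres in the product.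

31 reactions that we have computed ourselves make up a card of this reaction's class: each, as drawn, a [2+2] cycloaddition of a ketene with a carbonyl compound to a beta-lactone, each with a path that joins its two ends; all of them pair a monosubstituted ketene with an aliphatic aldehyde, come from parent structures in which the group on the ketene's end carbon and the group on the aldehyde's carbonyl carbon are varied, and have 9 to 12 non-hydrogen atoms in all. The level is ωB97M-V/def2-TZVP//B3LYP-D3(BJ)/def2-SVP in the gas phase, the energies are electronic, and a barrier counts from the separated molecules. On the card the middle eight tenths of the barriers run from 11.7 kcal/mol to 23.1 kcal/mol, around a median of 17.9 kcal/mol. With each member left out in turn, the median of the others misses its barrier by 3.3 kcal/mol on the mean and comes within two kcal/mol for 48% of them. Left out in its turn, this reaction is given 17.8 kcal/mol. Its calculated barrier is 18.8 kcal/mol. Against the card's middle eight tenths this barrier lies inside the span. The estimate came out 1.0 kcal/mol too low, a miss smaller than the card's mean error of 3.3 kcal/mol. At the saddle point, C4-C9 measures 2.10 Å to 2.45 Å in eight of ten of the card's reactions, 2.33 Å by the card's estimate and 2.41 Å in the calculation; C5-O2 measures 1.68 Å to 2.10 Å in eight of ten of the card's reactions, 1.83 Å by the card's estimate and 1.68 Å in the calculation. The saddle point is early, judged by how far the bond changes have come.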